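`C=C[C:7]#[N+:4][O-:5].CN(c1ccccc1)[C:2]#[N:9]`

A vinyl group sits on C7 of the nitrile oxide `C=C[C:7]#[N+:4][O-:5]`, and on C2 of the nitrile `CN(c1ccccc1)[C:2]#[N:9]` sits an amino nitrogen that carries a methyl group and a phenyl group. The whole reaction is `C=C[C:7]#[N+:4][O-:5].CN(c1ccccc1)[C:2]#[N:9]>>C=C[c:7]1[n:4][o:5][c:2](N(C)c2ccccc2)[n:9]1`. The step drawn here, read from left to right, is a 1,3-dipolar cycloaddition of a nitrile oxide to a nitrile. In the nitrile oxide the chain of three reacting atoms runs from C7 through N4 to O5: C7 is drawn with a triple bond to N4, N4 bears a formal positive charge, and O5, joined to N4 by a single bond, bears a formal negative charge. C7 has one further neighbour, the inner carbon of the vinyl group, whose carbon-carbon double bond stands unchanged on both sides of the arrow. In the nitrile the two reacting atoms are C2 and N9, drawn with a triple bond between them; N9 is terminal and has no substituent, and C2 has the amino nitrogen as its one further neighbour. That nitrogen, its methyl group and its phenyl ring take no part in the bond changes as drawn. Two bonds form: C7-N9 joins the carbon end of the nitrile oxide to the nitrile nitrogen, and O5-C2 joins the oxygen end to the nitrile carbon. At the saddle point C7, N4, O5, C2 and N9 form a ring of five atoms. C7-N4 and N9-C2, each triple as drawn on the left, drop to double bonds. The product is a five-membered ring with one oxygen and two nitrogens, closed by the new bonds, with its formal charges gone; C7 bears the vinyl group and C2 the amino nitrogen with its methyl and phenyl groups. Barriers from the separated molecules, in electronic energy, in the gas phase, on geometries optimised at B3LYP-D3(BJ)/def2-SVP. Between B3LYP/def2-SVP and B3LYP-D3(BJ)/def2-SVP this step's barrier moves by -5.4 kcal/mol: from 12.8 kcal/mol to 7.4 kcal/mol. For that change the class's median is -4.9 kcal/mol over 63 steps computed alike; eight of ten lie between -5.7 kcal/mol and -4.2 kcal/mol; this step lies inside that span. A next step of this class computed alike: its barrier at B3LYP/def2-SVP plus the class's median, give or take 0.8 kcal/mol, is what to expect at B3LYP-D3(BJ)/def2-SVP: it held in eight of ten or more of these steps. On this step itself 12.8 kcal/mol with the median added gives 7.9 kcal/mol, 0.5 kcal/mol from the 7.4 kcal/mol at B3LYP-D3(BJ)/def2-SVP: within that allowance; with nothing added the two barriers lie 5.4 kcal/mol apart; this step is itself among the 63 steps counted.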